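`C[S@@:7](=[O:9])[C:3](C)(CCC(=O)C(F)(F)F)[CH3:4]`

The bonds to be made and broken are H4-O9, H4-C4 and C3-S7, in the reaction `C[S@@:7](=[O:9])[C:3](C)(CCC(=O)C(F)(F)F)[CH3:4]>>C[S:7][OH:9].C[C:3](CCC(=O)C(F)(F)F)=[CH2:4]`. As drawn, from left to right, this step is a sulfoxide syn elimination. The reactant is a single molecule. S7 carries a methyl group, O9 and C3, and the drawing specifies its configuration. C3 carries S7, a methyl group, C4 and a chain of two methylene groups that leads to a ketone carbonyl group, and that carbonyl carbon bears a trifluoromethyl group. C4 is itself a methyl carbon, and H4 is one of its three hydrogens. The product side holds two separate molecules. One is `C[S:7][OH:9]`, in which S7 is bonded to a methyl group and to O9, and O9 is bonded to the former H4. The other is `[CH2:4]=[C:3](C)CCC(=O)C(F)(F)F`, an alkene in which C3 bears a methyl group and the chain with the ketone. H4-O9 is the new bond. H4-C4 is gone, and C3-S7 is gone as well. C4-C3 rises to a double bond, which leaves C4 as a methylene end. The sulfur-oxygen bond is drawn double in the reactant and single in the product, and S7 has no drawn configuration in the product. The comparison is of electronic energies in the gas phase; a reaction energy is the difference between the separate, relaxed molecules of the two sides; the two levels differ in how the energy is computed, not in the structures: the geometries are those of B3LYP-D3(BJ)/def2-SVP. At B3LYP-D3(BJ)/def2-SVP this step's reaction energy is 13.7 kcal/mol; at B3LYP-D3(BJ)/def2-TZVP it is 17.5 kcal/mol: the reaction energy shifts by +3.8 kcal/mol. Among the 121 steps counted for this class, the median shift is +4.7 kcal/mol and eight of ten fall between +2.9 kcal/mol and +6.1 kcal/mol; this step, one of those counted, lies inside that span. For a further step of this class, add 4.7 kcal/mol to the value at B3LYP-D3(BJ)/def2-SVP, and the result estimates that step's reaction energy at B3LYP-D3(BJ)/def2-TZVP, with a margin of 1.8 kcal/mol, as far as that span reaches from the median; that margin is on the change of level alone. On this step: 13.7 kcal/mol plus 4.7 kcal/mol gives 18.4 kcal/mol; at B3LYP-D3(BJ)/def2-TZVP the calculation gives 17.5 kcal/mol; the two values lie 0.9 kcal/mol apart, inside the margin; taken over unchanged, the value at B3LYP-D3(BJ)/def2-SVP would lie 3.8 kcal/mol from the one at B3LYP-D3(BJ)/def2-TZVP.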